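The forecaster thought of the pyridone as a shuttle at first sight. The reaction as drawn is `C(C)C[NH2+:11][C@@:8]([C@@H]1COC(c2ccccc2)=N1)(OCC(F)(F)F)[O-:7].[nH:4]1[c:3](=[O:1])cccc1>>c1cc(ccc1)C1OC[C@@H]([C@:8](OCC(F)(F)F)([OH:7])[NH:11]CCC)N=1.[OH:1][c:3]1[n:4]cccc1`.

In kind, the step is a proton relay by way of 2-pyridone which converts a zwitterionic tetrahedral adduct into the neutral one.

What can be read off the drawing? In the reactant, C8 carries both N11 and O7. N11 bears H11 and a formal positive charge, and O7 bears a formal negative charge. In the pyridone, N4 carries H4 and O1 stands on C3. Two bonds form, O7-H4 and H11-O1, and two break, N11-H11 and N4-H4.

How high should the barrier be? The forecaster reasoned that nothing would stabilise the separated charges of the reactant in the gas phase. The alkoxide oxygen should be very basic and the ammonium hydrogen very acidic, so the barrier should be low. Loss of zero-point energy in the two stretching modes should lower the electronic barrier further.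

Which hydrogen should be further across at the transition state? The cyclic arrangement should allow both transfers in one step. The forecaster expected O7 to pull H4 first because the charge on O7 was the main driving force. It pictured H4 close to O7, largely transferred, with the pyridone resembling its anion. That developing anion should then make O1 basic enough to strip H11 from N11, so H11 should lie at a longer distance from O1.

Both geometries and energies rest on a neural network potential named OrbMol v2. Gas-phase free energy (1 atm, 298 K, low modes treated after Grimme) is meant, measured from the minimum at the start of the path; in that minimum the molecules form a single complex.

What is the energy balance of the step? The calculation puts it at a -4.1 kcal/mol reaction energy between the minima at either end, with the products still together as one complex.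

And how high is the climb? This step has a 1.7 kcal/mol barrier. The blind guess of 2.5 kcal/mol for the barrier turned out 0.8 kcal/mol too high. One arrangement and conformer of the partners was followed, and a lower one is not ruled out.

How far have the bonds changed at the transition state? The Wiberg bond orders stem from GFN2-xTB. The two bonds that break measure an N11-H11 distance of 1.05 Å at the start of the path and an N4-H4 distance of 1.05 Å at the start of the path.

Now H4. Around this hydrogen the computed structure has N4-H4 of length 1.28 Å at the saddle and an O7-H4 distance of 1.20 Å at the saddle. The forecast of 1.08 Å for O7-H4 proved 0.12 Å too short. The bond orders around H4 are O7-H4 with a bond order of 0.43 and N4-H4 with a bond order of 0.44. The neutral adduct on the product side has O7-H4 of length 0.99 Å at the path's end.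

What of the carbon-oxygen bonds at the two oxygens that receive a hydrogen? Here the calculation yields O7-C8 with a bond order of 1.14 in the transition state and O1-C3 with a bond order of 1.36.

The two bonds that break can now be set side by side. N11-H11 at the saddle, 1.17 Å, is shorter than N4-H4, 1.28 Å.

That leaves H11. Its bond orders are N11-H11 with a bond order of 0.59 in the transition structure and H11-O1 with a bond order of 0.29. The hydroxypyridine on the product side has H11-O1 at 1.00 Å at the end of the path. The new bond to H11 comes to an H11-O1 distance of 1.36 Å in the transition structure. The forecast of 1.40 Å for H11-O1 lay 0.04 Å too long. The potential approximates ωB97M-V/def2-TZVPD. The energy of the saddle point was lowered by three tenths of a kcal/mol, to agree with DFT on like steps.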